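On seeing `[C:3](COc1ccc(cc1OC)/C=C/C(c1cn(cc1)C)=O)#[CH:5].c1cc(C[N:9]=[N+:1]=[N-:7])ccc1F>>c1cn(cc1C(=O)/C=C/c1cc(OC)c(cc1)OC[c:3]1[cH:5][n:9](Cc2ccc(F)cc2)[n:1][n:7]1)C`, the forecaster thought that the alkyne would be unactivated. The reaction is a cycloaddition of an azide to a terminal alkyne that gives the 1,4-triazole.

I read the drawing myself before anything else. The substrate ends in a propargyl ether: C3 carries the methylene and C5 carries the hydrogen. The fluorobenzyl azide has its chain of N9, N1 and N7 on a benzylic methylene. Two bonds form: C5-N9 and C3-N7.

Now I go through the forecaster's reasoning. The forecaster reasoned that the propargylic ether oxygen would withdraw only weakly by induction. It reasoned that the enone and the pyrrole would lie too far from the reacting carbons to matter. The forecaster assumed that the fluorobenzyl group would behave as an ordinary alkyl substituent, because the methylene would insulate the ring from N9. The barrier should therefore be close to that of the simplest alkyl azide and alkyl acetylene pairs. The forecaster argued that the cost of distorting the azide from linear and bending the alkyne would dominate that barrier. It expected that cost to be high, because the azide's delocalised system would have to be disrupted before much bonding was gained.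

The forecaster expected both forming bonds to be long at the transition state. It expected the asynchrony to be small. The forecaster reasoned that C5 would be the terminal carbon and would face N9 with its larger orbital coefficient, so C5-N9 should be slightly the shorter bond. The forecaster reasoned that C3 would carry the propargylic substituent and meet N7, so C3-N7 should be slightly the longer bond.

Now the calculation. A neural network potential named OrbMol v2 provided structures and energies. The potential was fitted to ωB97M-V/def2-TZVPD. Geometries and energies both carry a correction from a small network taught on similar steps at the potential's target DFT level. Gas-phase electronic energy is meant, measured from the complex of both partners.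

I start with the height of the step. The calculation yields an activation barrier of 27.0 kcal/mol. The blind guess of 22.0 kcal/mol for the barrier lies 5.0 kcal/mol under the calculated value. For the whole step I note a -67.7 kcal/mol reaction energy from start to end of the path. Only one starting conformer and arrangement of the partners was followed.

Now the new bonds. I note C5-N9 of length 1.35 Å at the product end and a C3-N7 distance of 1.36 Å in the path's last minimum. GFN2-xTB provided the Wiberg bond orders and the charges.

Next is the saddle point. The alkyne and azide bonds show a bond order of 2.59 for C5-C3 in the transition structure, a bond order of 1.47 for N9-N1 and a bond order of 2.09 for N1-N7. The new bonds show a bond order of 0.26 for C5-N9 and a bond order of 0.26 for C3-N7.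

I take the distances one bond at a time. For C5 I read a C5-N9 distance of 2.11 Å in the transition structure. The forecast of 2.13 Å for C5-N9 is 0.02 Å longer than the calculated value. For C3 I read a C3-N7 distance of 2.18 Å in the transition state. The forecast of 2.18 Å for C3-N7 is exactly the calculated value.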